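Note to self, from the drawing: `O=C1O[C@@](c2[c:1](=[O:3])[nH:7]c(-c3ccc4c(c3)cccc4)cc2)(C(=O)N1)Cc1ccccc1.C[OH:8]>>c1ccccc1C[C@@]1(c2ccc([n:7][c:1]2[OH:3])-c2cc3ccccc3cc2)OC(=O)NC1=O.C[OH:8]`. On the left sits the substrate, with H7 on the ring nitrogen N7 and O3 as a carbonyl oxygen on C1, the ring atom beside N7. The other ring neighbour of N7 bears a naphthyl group. The ring carbon beside C1 bears a quaternary carbon. That quaternary carbon belongs to a five-membered ring with two carbonyl groups and also bears a benzyl group. The second reactant is the methanol, with H8 on O8. On the right N7 has lost H7, O3 bears the former H8 and O8 bears the former H7, so a methanol stands on that side too, beside a ring with a hydroxyl group on C1. Reading the two sides against each other: O3-H8 and H7-O8 form, N7-H7 and H8-O8 break, and C1-O3 falls to a single bond. What happens here is a proton shift from a nitrogen to the oxygen of the carbonyl group beside it, with methanol carrying the proton.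

The forecaster was shown the structures, the bonds that change, the method and what was asked, but no number. The forecaster pictured the methanol bridging N7 and O3 in a cyclic arrangement. It reasoned that O8 would hand H8 to O3 while taking H7 from N7 in one event. The forecaster thought a direct shift would have a very high barrier, and it reasoned that the bridge would bring that cost down. It assumed that the two molecules would need only slight reorganization. The forecaster reasoned that lost zero-point energy in the two stretching modes would bring the free energy barrier below the electronic one, and that the tightened ring would add a small entropy penalty. It argued that full charge separation would be unfavorable in the gas phase, so the two protons should move nearly together. Both protons should sit close to the centre between their heavy atoms at the saddle point. The forecaster reasoned that oxygen would be the better partner for a short bond. It expected N7-H7 to be well stretched since H7 should be the more acidic proton. It guessed a number for the barrier and a length for each of N7-H7 and H8-O8.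

For everything below, gas-phase free energy (1 atm, 298 K, low modes treated after Grimme) is meant, measured from the complex of both partners. The neural network potential OrbMol v2 gave geometries and energies. The potential stands in for ωB97M-V/def2-TZVPD. The electronic energies were corrected by a small network trained on related steps at the potential's target DFT level.

How high is the step? The computation yields an 11.7 kcal/mol barrier for this proton shift. The blind forecast of 12.0 kcal/mol for the barrier lay 0.3 kcal/mol too high. Comparing the two sides of the drawing, this step carries an energy of reaction of 1.7 kcal/mol between the path's two minima, the products staying together as one complex. The barrier starts from a single conformer and arrangement of the partners, and a lower one is not ruled out.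

Now the geometry, beginning with O3-H8 and H7-O8. In the product the optimised structure shows O3-H8 at 0.99 Å at the product end and H7-O8 at 0.98 Å at the end of the path. The saddle point has an O3-H8 length of 1.21 Å at the transition state and H7-O8 at 1.24 Å in the transition state. GFN2-xTB provided the Wiberg bond orders. In those terms the saddle point carries a bond order of 0.41 for O3-H8 in the transition structure and a bond order of 0.41 for H7-O8. For the bonds that break, the same structure has a bond order of 0.46 for N7-H7 and a bond order of 0.42 for H8-O8. For the carbonyl bond it has a bond order of 1.33 for C1-O3.

Now the length of N7-H7. In the reactant the computation yields an N7-H7 separation of 1.02 Å at the start of the path, and the saddle point has N7-H7 measuring 1.25 Å at the transition state. The guess of 1.28 Å for N7-H7 lay 0.03 Å too long. The methanol's own bond is the remaining one: the reactant shows H8-O8 at 0.98 Å at the start of the path, and the saddle point shows an H8-O8 separation of 1.21 Å at the transition state. The forecast of 1.22 Å for H8-O8 proved 0.01 Å too long. The correction enters the electronic energy only, and the thermal terms are the potential's own.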